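What sits at the reacting atoms? You can read it straight off the drawing: `CCC[C:9]1=[CH:3][C:4](=[O:7])[C:10](=[O:2])[O:5]1>>CCC[C:9]([CH:3]=[C:4]=[O:7])=[O:5].[C-:10]#[O+:2]`. The step drawn here, read from left to right, is a loss of carbon monoxide from a furan-2,3-dione to an alpha-oxoketene.

Start with the reactant, a five-membered ring of C9, C3, C4, C10 and O5. C10 is a carbonyl carbon: it carries O2, and its ring neighbours are O5 and C4. C4 is a carbonyl carbon as well and carries O7. C3 bears one hydrogen and is double-bonded to C9, and C9 carries the propyl chain and ring oxygen O5. What leaves? C10 with O2, as carbon monoxide. Which bonds must break for that? Two: O5-C10 breaks and C10-C4 breaks, and the ring opens. What do you find in the open chain? O5-C9 rises to a double bond, giving the ketone group on the propyl-bearing C9. C3-C9 drops to a single bond. C4-C3 rises to a double bond, and C3, C4 and O7 form the ketene end. C10-O2, drawn double in the reactant, is drawn triple in the small product, with a formal minus charge on C10 and a formal plus charge on O2.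

Every barrier here is an electronic energy at B3LYP-D3(BJ)/def2-SVP; the structures are the gas-phase ones throughout, and a solvent model is laid on them in single-point calculations; a barrier is counted from the reactant at its lowest located minimum. In the gas phase this step's barrier is 27.4 kcal/mol; in a conductor-like polarizable continuum model of acetonitrile it is 31.0 kcal/mol, and the shift is +3.6 kcal/mol. Across the 368 steps counted in this class, this change of medium moves the barrier by +3.1 kcal/mol in the median; +1.8 kcal/mol to +3.7 kcal/mol covers eight of ten steps; this step is one of the counted; it lies within that span. For a further step that belongs to this class, the barrier in the gas phase plus 3.1 kcal/mol serves as the estimate of the one in the conductor-like model of acetonitrile; that estimate has a margin of 1.3 kcal/mol, the span's greatest distance from the median; no error of a continuum model is in that margin, only the spread of the shift. Taking this step as the case, 27.4 kcal/mol plus 3.1 kcal/mol is 30.5 kcal/mol, beside 31.0 kcal/mol computed in the conductor-like model of acetonitrile; the gap, 0.5 kcal/mol, lies inside the margin; had nothing been added, 3.6 kcal/mol would lie between the two.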